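Four bonds to hydrogen are at stake in `CC(=O)[C:9]1=[CH:8][CH2:4][CH2:3][CH:1]=[C:6]1C.N#C/[CH:10]=[CH:11]\C#N>>CC(=O)[c:9]1[cH:8][cH:4][cH:3][cH:1][c:6]1C.N#C[CH2:10][CH2:11]C#N`: H4-C10 and H3-C11 form, while H4-C4 and C3-H3 break. The molecule `CC(=O)[C:9]1=[CH:8][CH2:4][CH2:3][CH:1]=[C:6]1C` has a six-membered ring with an acetyl group and a methyl group on neighbouring ring atoms. C4 and C3 are bonded to each other and each gives up one hydrogen; C10 and C11 of `N#C/[CH:10]=[CH:11]\C#N` are bonded to each other and each takes one. C10-C11 drops to a single bond, C4-C3 gains double-bond character, and the ring of `CC(=O)c1ccccc1C` is drawn as a benzene ring. The two carbon skeletons stay apart throughout the drawing, and both leave as separate molecules.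

The step drawn here, read from left to right, is a transfer of two hydrogens from a dihydroarene to an alkene, drawn as one step.

How high is the barrier of this saddle point? From which starting point is it counted, and how far does the number move with the level of theory and the medium? One saddle point can be quoted as several numbers, each correct for its own choices.

An energy needs its convention: unless something else is named, barriers are counted from the separated molecules and given in electronic energy, in the gas phase, at ωB97M-V/def2-TZVP//B3LYP-D3(BJ)/def2-SVP. For this saddle point the calculation gives a 30.1 kcal/mol barrier in electronic energy above the separated molecules at ωB97M-V/def2-TZVP//B3LYP-D3(BJ)/def2-SVP in the gas phase.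

The minimum at the reactant end of the path is the complex of `CC(=O)C1=CCCC=C1C` and `N#C/C=C\C#N`, a starting point of its own. The same saddle point carries a 34.1 kcal/mol barrier in electronic energy above the complex of the two partners at ωB97M-V/def2-TZVP//B3LYP-D3(BJ)/def2-SVP in the gas phase. How far apart do the two zeros lie? Counted from the complex of the two partners the barrier in electronic energy at B3LYP-D3(BJ)/def2-SVP in the gas phase is 6.3 kcal/mol higher than counted from the separated molecules. One caution: in a basis of this size each partner borrows the other's basis functions once the two are close, which lowers the complex and the transition state by a few kcal/mol against the separated molecules (basis-set superposition).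

The next variable is the level of theory. Keeping the structures of the saddle point and of the minima on both sides as B3LYP-D3(BJ)/def2-SVP gave them, the barrier in electronic energy above the separated molecules in the gas phase is 19.1 kcal/mol at B3LYP-D3(BJ)/def2-SVP, 33.1 kcal/mol at B3LYP/6-31G(d), 16.2 kcal/mol at PBE0-D3(BJ)/def2-SVP, 19.2 kcal/mol at PBE0-D3(BJ)/def2-TZVP and 30.1 kcal/mol at ωB97M-V/def2-TZVP. Each value can also be read as a shift from the level that produced the geometries. With B3LYP-D3(BJ)/def2-SVP as the reference, B3LYP/6-31G(d)//B3LYP-D3(BJ)/def2-SVP gives a barrier, counted from the separated molecules, that is 14.0 kcal/mol higher, in electronic energy in the gas phase. Two further comparisons use the same structures. With B3LYP-D3(BJ)/def2-SVP as the reference, PBE0-D3(BJ)/def2-SVP//B3LYP-D3(BJ)/def2-SVP gives a barrier, counted from the separated molecules, that is 2.9 kcal/mol lower, in electronic energy in the gas phase. With B3LYP-D3(BJ)/def2-SVP as the reference, PBE0-D3(BJ)/def2-TZVP//B3LYP-D3(BJ)/def2-SVP moves the barrier, counted from the separated molecules, by no more than 0.1 kcal/mol, in electronic energy in the gas phase: the two values count as about the same.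

Last comes the medium. For acetonitrile, the barrier, counted from the separated molecules, moves by 0.1 kcal/mol on the way from the gas phase into a conductor-like polarizable continuum model of acetonitrile, at B3LYP-D3(BJ)/def2-SVP, in electronic energy: the two values count as about the same; and the barrier, counted from the separated molecules, moves by 0.0 kcal/mol on the way from the gas phase into the SMD (solvation model based on density) continuum model of acetonitrile, at B3LYP-D3(BJ)/def2-SVP, in electronic energy: the two values count as about the same. For toluene, the barrier, counted from the separated molecules, moves by 0.0 kcal/mol on the way from the gas phase into a conductor-like polarizable continuum model of toluene, at B3LYP-D3(BJ)/def2-SVP, in electronic energy: the two values count as about the same; and the barrier, counted from the separated molecules, moves by 1.0 kcal/mol on the way from the gas phase into the SMD (solvation model based on density) continuum model of toluene, at B3LYP-D3(BJ)/def2-SVP, in electronic energy: the two values count as about the same.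

Where does the step lead? The path has a reaction energy of -41.9 kcal/mol in electronic energy between the minima at the two ends of the path at ωB97M-V/def2-TZVP//B3LYP-D3(BJ)/def2-SVP in the gas phase. It also has a reaction energy of -40.8 kcal/mol in electronic energy between the minima at the two ends of the path at B3LYP-D3(BJ)/def2-SVP in the gas phase.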